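When I read a step like this, I look at the groups first: `O=[N+]([O-])[C:1]1=[CH:9][CH2:7][S:10](=O)(=O)[CH2:5][CH:4]=[CH:3]1>>O=[N+]([O-])/[C:1]([CH:9]=[CH2:7])=[CH:3]/[CH:4]=[CH2:5].O=[S:10]=O`. The sulfur S10 carries two oxygens and sits in a seven-membered ring between two methylene carbons, C5 and C7. Each methylene has an alkene carbon next door: C9 beside C7, and C4 beside C5. C9 is double-bonded to C1, which carries the nitro group, and C4 is double-bonded to C3. C1 and C3 are joined by a single bond.

Now compare the right-hand side. C7-S10 and C5-S10 both break, so the ring opens and sulfur dioxide leaves. The six carbons stay behind as an open chain with the nitro group still on C1. C7-C9, C1-C3 and C4-C5 each rise to a double bond, while C9-C1 and C3-C4 each drop to a single bond.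

The step drawn here, read from left to right, is a cheletropic loss of sulfur dioxide from a 2,7-dihydrothiepine 1,1-dioxide to a hexa-1,3,5-triene whose middle double bond is cis along the chain.

The saddle point and the minima on both sides were optimised at B3LYP-D3(BJ)/def2-SVP, and each other level is a single point on those geometries. How high is the barrier for this one saddle point, and how far does that number differ from level to level? The level is B3LYP-D3(BJ)/def2-SVP in the gas phase and the energies are given in electronic energy, unless something else is named; a barrier is counted from the reactant at its lowest located minimum.

Set against B3LYP-D3(BJ)/def2-SVP, M06-2X/6-31G(d)//B3LYP-D3(BJ)/def2-SVP raises the barrier, counted from the reactant at its lowest located minimum, by 11.9 kcal/mol, both in electronic energy in the gas phase. The two omega levels come next. Set against B3LYP-D3(BJ)/def2-SVP, ωB97M-V/def2-TZVP//B3LYP-D3(BJ)/def2-SVP raises the barrier, counted from the reactant at its lowest located minimum, by 16.8 kcal/mol, both in electronic energy in the gas phase. The other of the pair carries a different basis set, and set against B3LYP-D3(BJ)/def2-SVP, ωB97X-D/6-311+G(d,p)//B3LYP-D3(BJ)/def2-SVP raises the barrier, counted from the reactant at its lowest located minimum, by 11.3 kcal/mol, both in electronic energy in the gas phase.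

Where, then, does the barrier itself stand? With the saddle point and the minima on both sides kept as optimised at B3LYP-D3(BJ)/def2-SVP, the barrier in electronic energy above the reactant at its lowest located minimum in the gas phase comes to 19.8 kcal/mol at B3LYP-D3(BJ)/def2-SVP, 31.7 kcal/mol at M06-2X/6-31G(d), 36.6 kcal/mol at ωB97M-V/def2-TZVP and 31.1 kcal/mol at ωB97X-D/6-311+G(d,p).

Now the two sides of the equation, with the ring on the left and the open chain plus sulfur dioxide on the right. What energy separates them at each level? In the calculation, the geometry's own level shows a reaction energy in electronic energy between the separate, relaxed molecules of the two sides at B3LYP-D3(BJ)/def2-SVP in the gas phase that comes to 12.0 kcal/mol. The first single point comes with a reaction energy in electronic energy between the separate, relaxed molecules of the two sides at M06-2X/6-31G(d)//B3LYP-D3(BJ)/def2-SVP in the gas phase that comes to 19.9 kcal/mol. The first omega level has a reaction energy in electronic energy between the separate, relaxed molecules of the two sides at ωB97M-V/def2-TZVP//B3LYP-D3(BJ)/def2-SVP in the gas phase that comes to 21.0 kcal/mol. The second closes the list with a reaction energy in electronic energy between the separate, relaxed molecules of the two sides at ωB97X-D/6-311+G(d,p)//B3LYP-D3(BJ)/def2-SVP in the gas phase that comes to 16.0 kcal/mol.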